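Start with what is drawn. One partner is `[O:5]=[CH:4]O`, a formyl carbon C4 that carries a hydroxyl group, one hydrogen and the doubly bonded oxygen O5. The other is `C/[CH:1]=[C:6](/C)N`, in which C1 bears a methyl group and a hydrogen, while C6 bears a methyl group and the amino group. The product `C[C@H:1]1[C@H:4](O)[O:5][C@@:6]1(C)N` is a ring of four atoms made of three carbons and one oxygen. To get there, C1-C4 forms and C6-O5 forms. C6-C1 drops to a single bond, and C4-O5 drops to a single bond. The hydroxyl group stays on C4 and the amino group stays on C6.

What would one expect from these drawings alone? The forecaster reasoned that the amino group on C6 pushes electron density onto C1, so that C1 should be the carbon that attacks. It thought of C4 as the electron-poor site of the acid. C1 was expected to reach for C4 first, and O5 would swing onto C6 only afterwards. The forecaster pictured this ring closure as a second stage of the path, which should come after the barrier. The forecaster argued that a small ring product would give little driving force, so the transition state should sit late. For the height, the forecaster reasoned that the gas phase would do nothing to support separated charge, and that the amino group should still keep the climb below that of a nonpolar case.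

Now the path itself. Two conventions come in here: what follows is electronic energy at B3LYP-D3(BJ)/def2-SVP in the gas phase wherever nothing else is named, with each barrier counted from the complex of the two partners, and by bond order is meant the Wiberg bond order in the IAO basis, by charge the IAO charge.

The place to look is the middle of the stretch, with an eye on both new contacts of the four-atom ring of reacting atoms: 50% into the stretch of the path in which the bonds change, the electronic energy at B3LYP-D3(BJ)/def2-SVP in the gas phase stands at 37.2 kcal/mol above the complex of the two partners; C1-C4 is 1.65 Å long (bond order 0.74), C6-O5 is 2.34 Å long (0.14). Where is the top of the climb? In the calculation, the transition state comes at 53% of the stretch of the path in which the bonds change. On its position, the blind forecast that the transition state would be late does not hold: judged by how far the bond changes have come, the transition state is central.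

How high is the top? The calculation finds a 37.4 kcal/mol barrier in electronic energy above the complex of the two partners at B3LYP-D3(BJ)/def2-SVP in the gas phase. A single-point energy on the same geometry yields a 35.6 kcal/mol barrier in electronic energy above the complex of the two partners at ωB97M-V/def2-TZVP//B3LYP-D3(BJ)/def2-SVP in the gas phase. As for the height, the blind forecast of 30.0 kcal/mol for the barrier in electronic energy above the complex of the two partners at B3LYP-D3(BJ)/def2-SVP in the gas phase lies 7.4 kcal/mol under the calculated value.

Next, which of the two new bonds has the lead? The blind forecast that C1-C4 would change before C6-O5 along the path holds: along the path C1-C4 changes before C6-O5. Each bond has its own midpoint on the path: C1-C4 reaches half of its change at 35% of the stretch of the path in which the bonds change, and C6-O5 reaches half of its change at 71% of that stretch.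

Does that spacing split the path into separate parts? The blind forecast that the path would run in two stages does not hold: the path has a single stage.

What remains is the product end, where the thing to check is the carbon-oxygen contact that closes the ring: 100% into the stretch of the path in which the bonds change, the electronic energy at B3LYP-D3(BJ)/def2-SVP in the gas phase stands at 17.1 kcal/mol above the complex of the two partners; C1-C4 is 1.52 Å long (bond order 0.96), C6-O5 is 1.60 Å long (0.78).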